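Notes for later. Reactant end of the path, everything as drawn: `C[S:8]Cc1ccco1.COC(=O)[CH2:4][Cl:6]>>COC(=O)[CH2:4][S@@+:8](C)Cc1ccco1.[Cl-:6]`. As drawn, from left to right, this step is a bimolecular alkylation of a sulfide by an alkyl halide to a sulfonium salt.

On the left, `C[S:8]Cc1ccco1` has S8 bonded to a methyl group and to a methylene carbon, and that methylene carbon carries a furan ring. The furan ring has five ring atoms, one of them oxygen. Its partner `COC(=O)[CH2:4][Cl:6]` is a methyl ester with C4 as the carbon next to the carbonyl, and C4 holds Cl6. Here S8 and C4 are unbonded, S8 has two carbon neighbours, and both molecules are neutral as drawn.

On the right stand `COC(=O)[CH2:4][S@@+:8](C)Cc1ccco1` and `[Cl-:6]`. S8 has three carbon neighbours and a formal positive charge there, and Cl6 stands as chloride with the negative charge. Two bonds change: S8-C4 forms and C4-Cl6 breaks. C4 has four neighbours on both sides of the arrow: its two hydrogens, the ester carbon, and then Cl6 on the left and S8 on the right. The methyl group on S8 takes no part in the list of bonds; the carbon that S8 gains comes from the other molecule. The furan ring, the ester group and that methyl group stand the same on both sides, so all the open questions sit at S8, C4 and Cl6.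

Conventions, for the numbers to come. Unless something else is named, an energy here is an electronic energy at B3LYP-D3(BJ)/ma-def2-SVP (with p functions on hydrogen) in a conductor-like polarizable continuum model of acetonitrile, and a barrier is counted from the complex of the two partners; the geometries were optimised in that medium too. For the bonds, by bond order is meant the Wiberg bond order in the IAO basis, by charge the IAO charge. The path has a single stage.

What are S8-C4 and C4-Cl6 doing on the way up? In the calculation, at 27% of the stretch of the path in which the bonds change the electronic energy at B3LYP-D3(BJ)/ma-def2-SVP (with p functions on hydrogen) in a conductor-like polarizable continuum model of acetonitrile is 11.1 kcal/mol above the complex of the two partners, with S8-C4 at 2.64 Å (bond order 0.19), C4-Cl6 at 2.13 Å (0.68).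

Where on this stretch does the transition state lie? The transition state comes at 48% of the stretch of the path in which the bonds change.

And how high does it stand? The calculation has a barrier of 14.3 kcal/mol in electronic energy above the complex of the two partners at B3LYP-D3(BJ)/ma-def2-SVP (with p functions on hydrogen) in a conductor-like polarizable continuum model of acetonitrile. Right beside it stands a barrier of 23.0 kcal/mol in electronic energy above the complex of the two partners at ωB97M-V/def2-TZVP//B3LYP-D3(BJ)/ma-def2-SVP (with p functions on hydrogen) in a conductor-like polarizable continuum model of acetonitrile.

How much of the bond change is done at the transition state? Judged by how far the bond changes have come at the transition state, 49% on average (under 40% early, over 60% late), the transition state is central; the per cent of the stretch says where it lies on the way, which is another measure.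

Then S8-C4 and C4-Cl6 once more, on the way down: at 97% of the stretch of the path in which the bonds change the electronic energy at B3LYP-D3(BJ)/ma-def2-SVP (with p functions on hydrogen) in a conductor-like polarizable continuum model of acetonitrile is 1.3 kcal/mol above the complex of the two partners, with S8-C4 at 1.95 Å (bond order 0.87), C4-Cl6 at 2.83 Å (0.05). At 97% of that stretch the path is not yet at its end: the energy there lies 5.5 kcal/mol above the minimum at the product end of the path. The calculation closes the step with a -4.2 kcal/mol reaction energy in electronic energy between the minima at the two ends of the path at B3LYP-D3(BJ)/ma-def2-SVP (with p functions on hydrogen) in a conductor-like polarizable continuum model of acetonitrile.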